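How far along its path does the saddle point of this step lie, and where does that stand among steps of its kind?

Let us begin with what the drawing itself offers, the groups on and next to the reacting atoms: `CC[N+:3](=[CH2:1])[O-:6].C[C:9]([N+](=O)[O-])=[CH2:8]>>CC[N:3]1[CH2:1][CH2:8][C@@:9](C)([N+](=O)[O-])[O:6]1`. On the left stands the nitrone. Its carbon end, C1, is a methylene end: it carries two hydrogens beside its double bond to N3. N3 carries the formal positive charge, an ethyl group and O6, and O6 carries the formal negative charge. The other molecule on the left is an alkene with two unlike ends. C8 is a methylene end as well, with two hydrogens. C9 carries a methyl group and a nitro group, the latter joined through its nitrogen, so both substituents of the alkene sit on one carbon. The nitro group stands next to the reacting atoms, on C9, and it is drawn the same on both sides of the arrow.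

The step drawn here, read from left to right, is a 1,3-dipolar cycloaddition of a nitrone to an alkene.

Now read across the arrow, bond by bond. Two bonds form: C1-C8 joins the two methylene ends, and O6-C9 joins the oxygen of the nitrone to the substituted carbon of the alkene. C1-N3 drops to a single bond, and C8-C9 drops to a single bond. N3 and O6 stay joined, by a bond drawn single on both sides, and the formal charges on these two atoms are gone in the product. Walk along the connections of the product: from N3 to C1, on to C8, on to C9, on to O6 and back to N3, so a ring closes through those atoms. The ethyl group stays on N3. C9 ends up with four different neighbours, namely the methyl group, the nitro group, O6 and C8, and the product is drawn with one definite configuration there. At the saddle point the reacting atoms form a ring of five atoms, and its shape is exo.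

At B3LYP-D3(BJ)/def2-SVP in the gas phase: electronic energies, counted from the complex of the two partners; a bond's progress is the share made of its change in Wiberg bond order between the path's two ends.

9.7 kcal/mol up to the saddle point, -25.9 kcal/mol from end to end of the path.

The saddle point has C1-C8 at 2.07 Å (bond order 0.45) and O6-C9 at 2.24 Å (bond order 0.26).

34%: so far, on the mean, the two forming bonds have come at the saddle point; over 415 steps of the class, computed alike, the median is 39%, and the middle eight tenths run from 30% to 42%: this step lies inside that span.

Up to a reaction energy of -20.9 kcal/mol, their median, these steps make up the more downhill half, with saddle points at a median of 37%; the other half at 41%: in this class the bonds have come less far at the saddle points of the more downhill steps; this step is of the more downhill half.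

Its class beside two others computed alike, in the order of their median reaction energies; each gives that median and the median of how far the bonds have come at the saddle points: a 1,3-dipolar cycloaddition of a sulfine (a thiocarbonyl oxide) to an alkyne, 405 steps: -57.5 kcal/mol, 30%; this step's class, 415 steps: -20.9 kcal/mol, 39%; an electrocyclic ring opening of a cyclobutenone to a vinylketene, 632 steps: -1.5 kcal/mol, 59%.

On a next step of this step's class allow for 9 points to either side of the class's median: eight of ten or more of its steps lie within that; less far the more downhill that next step is. At the more reliable ωB97M-V/def2-TZVP the median reaction energy for the 1,3-dipolar cycloaddition of a sulfine to an alkyne would be about -50 kcal/mol in place of -57.5 kcal/mol.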